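Notes to self on one step, with the reaction as drawn: `C[NH:3][NH:4][CH3:7].CN[CH:5]=[O:8]>>[NH:4]=[CH2:7].CN[CH:5]([OH:8])[NH:3]C`. Take the groups on the reacting atoms. N3 and N4 are the two nitrogens of the left-hand molecule, joined to each other, each with one hydrogen and one methyl group. On N4 that methyl carbon is C7, and H7 is one of its three hydrogens. The partner has C5 as a carbonyl carbon, with O8 double-bonded to it, one hydrogen on it and a methylamino group next to it.

Reading across the arrow: N3-C5 is a new bond, H7-O8 is a new bond, C7-H7 breaks and N4-N3 breaks. C5-O8 drops to a single bond and C7-N4 rises to a double bond. So two bonds form and two break. C5 ends up carrying a hydroxyl group and two methylamino groups, while N4 and C7 leave as a small molecule of their own.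

The saddle point for this step was optimised at B3LYP-D3(BJ)/def2-SVP in gas phase, and so were the minima on both sides. At the saddle point the reacting atoms N3, N4, C7, H7, O8 and C5 form a ring of six atoms. Every other level is a single point on those geometries. What does each of those levels do to the barrier? How high is the barrier at each one? And on which side of zero does the reaction energy come out at each?

A convention for these notes: energies are given in electronic energy at B3LYP-D3(BJ)/def2-SVP in the gas phase, unless something else is named, and a barrier is counted from the separated molecules.

Start inside the geometry's own level, with the dispersion term. At B3LYP-D3(BJ)/def2-SVP, in electronic energy, the D3(BJ) dispersion term lowers the barrier, counted from the separated molecules, by 7.0 kcal/mol. The next single point is at M06-2X/def2-TZVP. Set against B3LYP-D3(BJ)/def2-SVP, M06-2X/def2-TZVP//B3LYP-D3(BJ)/def2-SVP raises the barrier, counted from the separated molecules, by 5.8 kcal/mol, both in electronic energy in the gas phase. The remaining single point is at ωB97M-V/def2-TZVP. Set against B3LYP-D3(BJ)/def2-SVP, ωB97M-V/def2-TZVP//B3LYP-D3(BJ)/def2-SVP raises the barrier, counted from the separated molecules, by 5.5 kcal/mol, both in electronic energy in the gas phase.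

With the shifts written down, now the barriers themselves, in the same sequence. The barrier in electronic energy above the separated molecules in the gas phase, always with the saddle point and the minima on both sides as optimised at B3LYP-D3(BJ)/def2-SVP, comes to 56.6 kcal/mol at B3LYP-D3(BJ)/def2-SVP, 63.6 kcal/mol at B3LYP/def2-SVP, 62.4 kcal/mol at M06-2X/def2-TZVP and 62.2 kcal/mol at ωB97M-V/def2-TZVP.

The reaction energy comes next, taken in that sequence again. The calculation finds a reaction energy in electronic energy between the separate, relaxed molecules of the two sides at B3LYP-D3(BJ)/def2-SVP in the gas phase that comes to 2.7 kcal/mol. Beside it stands a reaction energy in electronic energy between the separate, relaxed molecules of the two sides at B3LYP/def2-SVP//B3LYP-D3(BJ)/def2-SVP in the gas phase that comes to 3.6 kcal/mol. Then comes a reaction energy in electronic energy between the separate, relaxed molecules of the two sides at M06-2X/def2-TZVP//B3LYP-D3(BJ)/def2-SVP in the gas phase that comes to -2.4 kcal/mol. The final entry is a reaction energy in electronic energy between the separate, relaxed molecules of the two sides at ωB97M-V/def2-TZVP//B3LYP-D3(BJ)/def2-SVP in the gas phase that comes to -2.2 kcal/mol.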